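`CS[C:1](=[S:6])[O:9][CH2:4][CH2:8]CC#N`

Look at the two xanthates as drawn. Both carry a methylthio group and the thione sulfur S6 on C1, and O9 joins C1 to a two-carbon chain, C4 then C8. The cyanomethyl member reacts as `CS[C:1](=[S:6])[O:9][CH2:4][CH2:8]CC#N>>CS[C:1]([SH:6])=[O:9].N#CC[CH:8]=[CH2:4]`. The 4-bromophenyl member starts from `CS[C:1](=[S:6])[O:9][CH2:4][CH2:8]c1ccc(Br)cc1` and gives the same sulfur fragment, `CS[C:1](=[O:9])[SH:6]`, along with `[CH2:4]=[CH:8]c1ccc(Br)cc1`. Only the group on C8 differs. That group sits directly on a reacting atom: C8 gives up H8. Across the step H8-S6 forms, H8-C8 breaks and C4-O9 breaks. C8-C4 rises to a double bond, O9-C1 rises to a double bond and C1-S6 drops to a single bond. Six atoms make up the ring at the transition state: S6, C1, O9, C4, C8 and H8. In the 4-bromophenyl member the aryl ring is bonded straight to C8, while in the cyanomethyl member a methylene stands between C8 and the cyano group.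

From these structures one would expect the aryl ring to conjugate with the forming double bond at C8. The forecaster reasoned that this conjugation should already be partly felt at the transition state. It thought that H8 would be easier to transfer, with negative charge on C8 spreading into the ring. The cyano group should be unable to conjugate with the new double bond across the methylene, and its pull on H8 should be weakened by that same carbon. The forecaster assumed that the group would do little to either reactant. It concluded that the 4-bromophenyl member would have the lower barrier, and it guessed a size for the gap.

Unless something else is named, an energy here is an electronic energy at ωB97M-V/def2-TZVP on geometries from B3LYP-D3(BJ)/def2-SVP in the gas phase and a barrier is counted from the reactant at its lowest located minimum. The blind forecast that the 4-bromophenyl member would have the lower barrier holds: the barrier in electronic energy above the reactant at its lowest located minimum at ωB97M-V/def2-TZVP//B3LYP-D3(BJ)/def2-SVP in the gas phase for the 4-bromophenyl member, 43.6 kcal/mol, is lower than that for the cyanomethyl member, 46.1 kcal/mol. Set side by side, the barrier in electronic energy above the reactant at its lowest located minimum at ωB97M-V/def2-TZVP//B3LYP-D3(BJ)/def2-SVP in the gas phase of the 4-bromophenyl member lies 2.5 kcal/mol below that of the cyanomethyl member. On the size of that gap, the blind forecast of 3.0 kcal/mol for the gap by which the 4-bromophenyl member would lie below the other, both barriers taken in electronic energy above the reactant at its lowest located minimum at ωB97M-V/def2-TZVP//B3LYP-D3(BJ)/def2-SVP in the gas phase, came out 0.5 kcal/mol too large, which counts as a hit.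

Now the transition states. The group stands on C8. The next bonds to ask about are H8-C8, which breaks there, and H8-S6, which takes up the hydrogen. The optimised structures have lengths of 1.76 Å for H8-S6 and 1.26 Å for H8-C8 and 2.05 Å for C4-O9 at the transition state of the cyanomethyl member, against lengths of 1.77 Å for H8-S6 and 1.27 Å for H8-C8 and 2.00 Å for C4-O9 at the transition state of the 4-bromophenyl member. To judge how far each bond has come, bond orders are Wiberg bond orders in the IAO basis, at B3LYP-D3(BJ)/def2-SVP. The two members are about the same in the H8-S6 distance, the H8-C8 distance, the share of its change in bond order that H8-S6 has made, the share of its change in bond order that H8-C8 has made and the share of its change in bond order that C4-O9 has made, all at the transition state. That leaves C4-O9, the carbon-oxygen bond next to the changed carbon. C4-O9 at the transition state of the cyanomethyl member, 2.05 Å, is longer than that bond at the transition state of the 4-bromophenyl member, 2.00 Å.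

Within each member the three bonds can be set against one another. At the transition state of the cyanomethyl member, H8-S6 is less advanced than C4-O9, and at the transition state of the cyanomethyl member, H8-C8 is less advanced than C4-O9. At the transition state of the 4-bromophenyl member, H8-S6 is less advanced than C4-O9, and at the transition state of the 4-bromophenyl member, H8-C8 is less advanced than C4-O9. On the position along the path, the transition state is central in both members.

At the end of the path stand the separate products, `CSC(=O)S` with the alkene `C=CCC#N` or with the alkene `C=Cc1ccc(Br)cc1`. The reaction energy in electronic energy between the separate, relaxed molecules of the two sides at ωB97M-V/def2-TZVP//B3LYP-D3(BJ)/def2-SVP in the gas phase for the cyanomethyl member, 12.6 kcal/mol, is higher than that for the 4-bromophenyl member, 11.0 kcal/mol. One last look at the barriers: the barrier in electronic energy above the reactant at its lowest located minimum at B3LYP-D3(BJ)/def2-SVP in the gas phase for the cyanomethyl member, 41.0 kcal/mol, is higher than that for the 4-bromophenyl member, 37.7 kcal/mol.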